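A student asks: if I keep one saddle point and change the level of theory, how far apart do the barriers stand?

Start with the bonds in `C[C:1](N)(C[CH:9]=[CH2:7])[CH2:5][CH3:4]>>C[C:1]1(N)C[CH:9]1[CH3:7].[CH2:4]=[CH2:5]`: C7-H4 and C1-C9 have to form, while C4-H4 and C1-C5 have to break. Let us read that slowly off the drawing. C1 carries a methyl group, an amino group, an ethyl chain that begins at C5, and a methylene carbon that leads on to the double bond between C9 and C7. H4 sits on C4, the outer carbon of the ethyl chain. In this step C4 gives up H4, and C7 takes it. C1 lets go of C5 and binds C9. C5-C4 rises to a double bond, and the ethyl chain departs as `C=C`. C9-C7 drops to a single bond, and C7 ends up as a methyl group. C1, the methylene carbon and C9 now form a three-membered ring, and that product is `[CH3:7][CH:9]1C[C:1]1(C)N`, with the amino group and the methyl group still on C1.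

At the saddle point the reacting atoms form a ring of six atoms. That saddle point and the minima on both sides were optimised at B3LYP-D3(BJ)/def2-SVP. Every other level in this answer is a single point on those geometries.

The questions are plain ones. How high is the barrier at the level that found the geometries? What does each single point give for this saddle point, and for the energy between the two ends of the path? How large is each shift?

Energies are given in electronic energy at B3LYP-D3(BJ)/def2-SVP in the gas phase, unless something else is named, and a barrier is counted from the minimum at the reactant end of the path. Begin at home, with the level of the optimisation. The calculation gives the step a barrier of 85.7 kcal/mol in electronic energy above the minimum at the reactant end of the path at B3LYP-D3(BJ)/def2-SVP in the gas phase. Beside that barrier stands a reaction energy of 27.8 kcal/mol in electronic energy between the minima at the two ends of the path at B3LYP-D3(BJ)/def2-SVP in the gas phase.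

Now take the names one after another. The closest in name is the one with the dispersion term left out. This single point yields a barrier of 87.4 kcal/mol in electronic energy above the minimum at the reactant end of the path at B3LYP/def2-SVP//B3LYP-D3(BJ)/def2-SVP in the gas phase. With it comes a reaction energy of 25.3 kcal/mol in electronic energy between the minima at the two ends of the path at B3LYP/def2-SVP//B3LYP-D3(BJ)/def2-SVP in the gas phase. That pair of levels has a shift of its own: at B3LYP-D3(BJ)/def2-SVP, in electronic energy, the D3(BJ) dispersion term lowers the barrier, counted from the minimum at the reactant end of the path, by 1.7 kcal/mol.

Next comes a different name and a different basis set. The step here carries a barrier of 94.2 kcal/mol in electronic energy above the minimum at the reactant end of the path at M06-2X/def2-TZVP//B3LYP-D3(BJ)/def2-SVP in the gas phase. The two ends of the path stand apart by a reaction energy of 25.6 kcal/mol in electronic energy between the minima at the two ends of the path at M06-2X/def2-TZVP//B3LYP-D3(BJ)/def2-SVP in the gas phase. And the shift? In electronic energy in the gas phase, the change from B3LYP-D3(BJ)/def2-SVP to M06-2X/def2-TZVP//B3LYP-D3(BJ)/def2-SVP raises the barrier, counted from the minimum at the reactant end of the path, by 8.5 kcal/mol.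

The remaining name is again a single point on those geometries. For the saddle point the calculation has a barrier of 96.7 kcal/mol in electronic energy above the minimum at the reactant end of the path at ωB97M-V/def2-TZVP//B3LYP-D3(BJ)/def2-SVP in the gas phase. For the two ends it has a reaction energy of 27.1 kcal/mol in electronic energy between the minima at the two ends of the path at ωB97M-V/def2-TZVP//B3LYP-D3(BJ)/def2-SVP in the gas phase. One shift is left to state: in electronic energy in the gas phase, the change from B3LYP-D3(BJ)/def2-SVP to ωB97M-V/def2-TZVP//B3LYP-D3(BJ)/def2-SVP raises the barrier, counted from the minimum at the reactant end of the path, by 11.0 kcal/mol.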